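Two bonds have to be made or broken in `CC[C:7](=[O:3])/[C:9](Cl)=[C:1](/C)[O:4][SiH3:5]>>CC/[C:7]([O:3][SiH3:5])=[C:9](\Cl)[C:1](C)=[O:4]`: O3-Si5 forms and O4-Si5 breaks. The step drawn here, read from left to right, is a 1,5-shift of a silyl group between the two oxygens of a silyl enol ether of a 1,3-dicarbonyl compound. The reactant has a ketone carbonyl at C7, with O3 as its oxygen and an ethyl group as the further substituent on C7. C7 is bonded to C9, which bears a chlorine atom and is doubly bonded to C1. C1 bears a methyl group and O4, and O4 bears Si5, a silicon atom with three hydrogens. Across the double bond between C9 and C1, C7 and O4 stand cis as drawn. Si5 passes from O4 to O3. O3-C7 drops to a single bond and C7-C9 rises to a double bond, while C9-C1 drops to a single bond and C1-O4 rises to a double bond. The product has its ketone carbonyl at C1 and its silyl enol ether oxygen at O3, which stands cis to C1 across the double bond between C7 and C9. Every barrier here is an electronic energy at B3LYP-D3(BJ)/def2-SVP; no structure was relaxed in a solvent model: each such model acts on the gas-phase geometries as they are; the zero of every barrier is the reactant at its lowest located minimum. This step's barrier is 3.8 kcal/mol in a conductor-like polarizable continuum model of acetonitrile and 3.6 kcal/mol in the SMD (solvation model based on density) continuum model of acetonitrile; that makes a shift of -0.2 kcal/mol. Across the 171 steps counted in this class, the barrier shifts by a median of -0.2 kcal/mol, in eight of ten steps by -0.3 kcal/mol to -0.2 kcal/mol; this step belongs to those counted and lies at the upper edge of that span. As for a further step of this class, the estimate of the barrier in the SMD model of acetonitrile is the value in the conductor-like model of acetonitrile less 0.2 kcal/mol; that estimate has a margin of 0.1 kcal/mol (so far does the span reach from its median); the margin is as wide as the shift scatters in the class and says nothing of a model's accuracy. For the step at hand, 3.8 kcal/mol less 0.2 kcal/mol gives 3.6 kcal/mol, the very value computed in the SMD model of acetonitrile, to the tenth; had nothing been taken off, 0.2 kcal/mol would lie between the two.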